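`CC1[C:2](C)=[N:8][C:5](=O)[NH:4]1`

Four atoms make up the ring at the saddle point in which the bonds change: N4, C2, N8 and C5. The reaction as drawn is `CC1[C:2](C)=[N:8][C:5](=O)[NH:4]1>>CC1[C:2](C)([N:8]=[C:5]=O)[NH:4]1`. A class here gathers steps in which the same bonds change; in this step a carbon-nitrogen bond forms, a carbon-nitrogen bond breaks, a carbon-nitrogen single bond becomes a double bond and a carbon-nitrogen double bond becomes a single bond; its fellow members are steps that start from one molecule, from a public data set, recomputed here. For the class it counts which bonds change and which of them share an atom, nothing else in the molecule; no member has more than 10 non-hydrogen atoms.

The reactant is a five-membered ring of three carbons and two nitrogens. Going round it: C2 carries a methyl group and is double-bonded to N8. N8 bears no hydrogen and is singly bonded to C5. C5 is a carbonyl carbon, doubly bonded to its oxygen and singly bonded to N4. N4 carries a hydrogen and closes the ring onto an unlabelled carbon, which bears a methyl group and a hydrogen and is also bonded to C2. In the step, the new bond N4-C2 forms and N4-C5 breaks. C2-N8 drops to a single bond, and C5-N8 rises to a double bond. The product holds a new three-membered ring of two carbons and one nitrogen. On that ring, C2 now bears a methyl group and an isocyanate group, whose nitrogen is N8 and whose carbon is C5.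

Measured from the minimum at the reactant end of the path, the two barriers share one level, B3LYP-D3(BJ)/def2-SVP in the gas phase, which also gave geometries and harmonic frequencies; in this class one molecule passes through the saddle point. The energy that vibrations keep at absolute zero, the zero-point energy, differs between starting point and saddle point: that difference is added to the electronic barrier. In electronic energy the barrier is 68.2 kcal/mol, with zero-point energy 66.1 kcal/mol: this step's correction comes to -2.1 kcal/mol. Among 99 steps of this class the correction runs from -2.5 kcal/mol to -0.8 kcal/mol in four cases of five, with -1.6 kcal/mol as its median; the step told here lies inside that range. On a further step of the class take 1.6 kcal/mol off the electronic barrier and keep a margin of 0.9 kcal/mol: that held in at least four of five counted steps. Here: 66.6 kcal/mol with the median correction, 66.1 kcal/mol by the calculation: 0.5 kcal/mol apart, inside the margin.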